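The forecaster thought of a proton hopping between neighbours when it saw `N#C[C@H:7]1C[NH:3]1` drawn next to `N#C[C-:7]1C[NH2+:3]1`. The ring is a three-membered one made of two carbons and a nitrogen. C7 carries the cyano group and H7, and N3 sits right beside C7 in the ring. In the step C7-H7 breaks and N3-H7 forms, and no ring bond is touched. As drawn, the product has a negative formal charge on C7 and a positive one on N3. The three reacting atoms, C7, H7 and N3, make a ring of three at the transition state.

The forecaster reasoned that a product with separated charges and nothing around it to steady them would lie high above the neutral starting ring. It expected the cyano group to spread the negative charge somewhat, but it thought that this help would not be enough. The forecaster argued that a hydrogen bridging two directly bonded atoms would overlap poorly with both partners at once. It expected this tight bridge to add a cost of its own to the barrier. From these two costs the forecaster concluded that the barrier should stand only slightly above the product. The forecaster inferred that the transition state should be late, since the climb was expected to be so steep. It pictured the hydrogen as already leaning toward N3, and it expected the old bond to carbon to be stretched more than the new bond to nitrogen.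

Now to what the calculation gives, starting with the geometry. The starting ring has C7-H7 measuring 1.10 Å at the reactant end of the path, an ordinary bond from carbon to hydrogen. At the saddle point the calculation puts the bridging hydrogen at 1.21 Å for N3-H7 and 1.35 Å for C7-H7 at the transition state. On the far side the hydrogen settles on nitrogen, with N3-H7 measuring 1.02 Å at the product end of the path.

For the state of the two bonds a convention is needed: by bond order is meant the Wiberg bond order in the IAO basis, by charge the IAO charge, at B3LYP-D3(BJ)/def2-SVP. The calculation finds a bond order of 0.48 for N3-H7 at the transition state and a bond order of 0.40 for C7-H7. Counted as progress, the two forming and breaking bonds have made 55% of their change in bond order on average. As for the course of the path, along the path the bonds change in one stage. The charges show where the electrons go as the hydrogen moves. The calculation starts from C7 with a charge of -0.07 e at the reactant end of the path and H7 with a charge of 0.17 e. At the saddle point it gives C7 with a charge of -0.22 e at the transition state and H7 with a charge of 0.28 e.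

Then the energies, and a word on how they are counted: unless something else is named, an energy here is an electronic energy at ωB97M-V/def2-TZVP on geometries from B3LYP-D3(BJ)/def2-SVP in the gas phase, and a barrier is counted from the minimum at the reactant end of the path. For the climb, the same saddle point gives a barrier in electronic energy above the minimum at the reactant end of the path in the gas phase of 61.7 kcal/mol at B3LYP-D3(BJ)/def2-SVP, 64.5 kcal/mol at M06-2X/def2-TZVP and 62.7 kcal/mol at ωB97M-V/def2-TZVP. For the whole step the calculation gives a reaction energy of 41.4 kcal/mol in electronic energy between the minima at the two ends of the path at ωB97M-V/def2-TZVP//B3LYP-D3(BJ)/def2-SVP in the gas phase. At this level the saddle point stands further above the product than the forecaster expected.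

That leaves the guesses, one at a time. On the height of the climb, the blind forecast of 58.0 kcal/mol for the barrier in electronic energy above the minimum at the reactant end of the path at ωB97M-V/def2-TZVP//B3LYP-D3(BJ)/def2-SVP in the gas phase came out 4.7 kcal/mol too low. On the new bond to nitrogen, the blind forecast of 1.30 Å for N3-H7 at the transition state came out 0.09 Å too long, which counts as a hit. On the old bond to carbon, the forecast of 1.38 Å for C7-H7 came out 0.03 Å too long, which counts as a hit. On the place of the saddle point along the path, the blind forecast that the transition state would be late does not hold: the saddle point is central.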